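What does the trifluoromethyl radical do to this substrate, how large is the barrier, and how long is the forming bond at the transition state?

Let us begin with what the forecaster could see, and what not. It had the structures of both sides and the list of bonds that change, and it had no number from the calculation. The reaction in front of it was this: `c1c(F)c(ccc1NC(=O)N/N=C/c1c(OC)c([c:8](OC)[cH:6][cH:3]1)OC)Oc1c2c(ncc1)[nH]cc2.[C:5](F)(F)F>>COC1C(=[C:8]([C@H:6]([CH:3]C=1/C=N/NC(Nc1cc(F)c(cc1)Oc1c2c([nH]cc2)ncc1)=O)[C:5](F)(F)F)OC)OC`

The step is an attack of a small carbon radical at a ring carbon of a six-membered aromatic ring.

Read the structures slowly. The substrate has one six-membered ring that carries three methoxy groups. C8 bears one of them, and C6 and C3 each bear a hydrogen. The radical brings C5, which carries three fluorine atoms. Between the two sides C6-C5 forms, while C6-C3 and C8-C6 each drop to a single bond.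

Now follow the forecaster's reasoning. The forecaster reasoned that the trifluoromethyl radical was strongly electrophilic. It expected the three methoxy groups to enrich the ring, so that attack should need very little activation. The forecaster reasoned that C6 was ortho to a strong donor. It expected the spin of the product to spread over C3, C8 and the methoxy-bearing carbon para to C6. The forecaster argued that charge transfer from the ring to the radical should lower the transition state further. The forecaster judged that the loss of aromatic delocalization should keep the barrier from vanishing. The forecaster thought the step clearly exothermic because a strong new carbon-carbon bond would form. It concluded that such a step with so little activation should have an early transition state. It expected the forming bond to stay long there, well beyond its final length.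

Now the calculation takes over. Gas-phase electronic energy is meant, counted from the separate molecules. A neural network potential named OrbMol v2 supplied the structures and energies.

How high is the climb, then? The computation shows a barrier that comes to 2.6 kcal/mol. The blind guess of 2.0 kcal/mol for the barrier lay 0.6 kcal/mol too low. One starting conformer underlies the barrier.

Next, the balance of the step as a whole. The two sides differ by a reaction energy that comes to -20.9 kcal/mol between the separated, relaxed molecules of both sides.

Turn now to the ring bonds, and take the pictures one at a time. The ring shows C6-C3 of length 1.38 Å in the path's first minimum and C8-C6 at 1.39 Å at the path's reactant end. Next come C6-C3 at 1.41 Å in the transition structure and C8-C6 at 1.42 Å in the transition state. Then come C6-C3 at 1.50 Å at the end of the path and C8-C6 at 1.50 Å at the product end.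

What remains is the new bond, the one your question asked about. The optimised structure of the product has C6-C5 measuring 1.54 Å at the path's end. The forming bond shows C6-C5 at 2.15 Å at the saddle point. The forecast of 2.32 Å for C6-C5 ended up 0.17 Å too long. The potential stands in for ωB97M-V in def2-TZVPD. The energy of the separated reactants was raised by four tenths of a kcal/mol, a correction fitted to DFT on similar steps.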